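The bonds to be made in `CC/[CH:6]=[N+:5](/C)[O-:3].FC(F)(F)[N:7]=[CH2:4]>>CC[C@@H:6]1[N:5](C)[O:3][CH2:4][N:7]1C(F)(F)F` are C6-N7 and O3-C4. C6-N5 drops to a single bond, and N7-C4 drops to a single bond. The step drawn here, read from left to right, is a 1,3-dipolar cycloaddition of a nitrone to an imine. On the left, N5 bears a formal positive charge and O3 a formal negative charge, C6 carries an ethyl group, N5 carries a methyl group, and N7 carries the trifluoromethyl group, with C4 as the methylene end of the imine. On the right, both formal charges are gone, and C6, N5, O3, C4 and N7 make up a five-membered ring.

The saddle point, which has the exo shape, and the minima on both sides were optimised at B3LYP-D3(BJ)/def2-SVP; every other level named below is a single point on those structures. How high is the barrier at the level of the optimisation? What do the single points give, and how far do their numbers differ from that one? What follows is electronic energy at B3LYP-D3(BJ)/def2-SVP in the gas phase, with each barrier counted from the separated molecules, wherever nothing else is named. The optimisation level itself gives a barrier of 3.0 kcal/mol at B3LYP-D3(BJ)/def2-SVP in the gas phase, in electronic energy, above the separated molecules. One single point on the optimised structures yields a barrier of 6.0 kcal/mol at ωB97M-V/def2-TZVP//B3LYP-D3(BJ)/def2-SVP in the gas phase, in electronic energy, above the separated molecules. The other single point yields a barrier of 6.6 kcal/mol at ωB97X-D/6-311+G(d,p)//B3LYP-D3(BJ)/def2-SVP in the gas phase, in electronic energy, above the separated molecules.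

Now the energy of the whole step, with the ring product set against the two starting molecules. The calculation arrives at a reaction energy of -28.8 kcal/mol at B3LYP-D3(BJ)/def2-SVP in the gas phase, in electronic energy, between the separate, relaxed molecules of the two sides. The next single point yields a reaction energy of -30.2 kcal/mol at ωB97M-V/def2-TZVP//B3LYP-D3(BJ)/def2-SVP in the gas phase, in electronic energy, between the separate, relaxed molecules of the two sides. The last one yields a reaction energy of -28.4 kcal/mol at ωB97X-D/6-311+G(d,p)//B3LYP-D3(BJ)/def2-SVP in the gas phase, in electronic energy, between the separate, relaxed molecules of the two sides.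

How large is each shift in the barrier, taken in the same order of levels? In the calculation, with B3LYP-D3(BJ)/def2-SVP as the reference, ωB97M-V/def2-TZVP//B3LYP-D3(BJ)/def2-SVP gives a barrier, counted from the separated molecules, that is 3.0 kcal/mol higher, in electronic energy in the gas phase. For the other single point, with B3LYP-D3(BJ)/def2-SVP as the reference, ωB97X-D/6-311+G(d,p)//B3LYP-D3(BJ)/def2-SVP gives a barrier, counted from the separated molecules, that is 3.6 kcal/mol higher, in electronic energy in the gas phase.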